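Groups on and next to the reacting atoms, read straight off the drawing: `[CH:9]#[N+:6][CH2-:7].CO[C:3](C)=[CH2:2]>>CO[C@@:3]1(C)[CH:9]=[N:6][CH2:7][CH2:2]1`. As drawn, from left to right, this step is a 1,3-dipolar cycloaddition of a nitrile ylide to an alkene.

The ylide is `[CH:9]#[N+:6][CH2-:7]`, a chain of three heavy atoms: C9, N6, C7. C9 carries one hydrogen and is joined to N6 by a triple bond. N6 has the formal plus charge and no substituent of its own, just those two neighbours. C7 is a methylene end with two hydrogens and the formal minus charge. Hydrogens are all that sit on the ends of this chain, with no carbon group and no heteroatom group on either.

The alkene is `CO[C:3](C)=[CH2:2]`, with its double bond between C3 and C2. C2 is a bare methylene end with two hydrogens. C3 has no hydrogen at all: it bears a methoxy group, attached through the oxygen, and a methyl group. Note for later: the oxygen sits directly on a reacting carbon, and the methyl of the methoxy group sits on that oxygen.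

Pairing the ends: C9-C3 forms between the chain end with one hydrogen and the alkene carbon with the methoxy and methyl groups. C7-C2 forms between the two methylene carbons. Those are the two new bonds, and C3-C2 drops to a single bond. Nothing on the drawing breaks, and the product holds every atom of both molecules.

New in `CO[C@@:3]1(C)[CH:9]=[N:6][CH2:7][CH2:2]1` is a five-membered ring of C3, C9, N6, C7 and C2, with no formal charges left. C3 now bears four different neighbours: the methoxy oxygen, the methyl group, C9 and C2. C9 has its hydrogen and a double bond to N6, and C7 and C2 are ring methylene carbons.

Both barriers count from the separated molecules, at B3LYP-D3(BJ)/def2-SVP, with geometries and harmonic frequencies of that level, as ideal gases at 298.15 K and 1 atm each; in this class two molecules meet at the saddle point. Added here are the changes in zero-point energy and thermal enthalpy and the entropy term, which is minus the temperature times the change in entropy. This reaction's barrier: 10.7 kcal/mol in electronic energy, 23.6 kcal/mol in free energy; the correction is +12.9 kcal/mol. The entropy term alone comes to +12.3 kcal/mol: at the saddle point two molecules move as one unit, and free motion has turned into vibration. Four in five of 104 counted reactions of the class show a correction from +12.6 kcal/mol to +13.8 kcal/mol, median +13.2 kcal/mol; here it lies inside that range. A margin of 0.6 kcal/mol around the electronic barrier plus 13.2 kcal/mol took in at least four in five of these reactions: keep it for a further reaction. Here: 10.7 kcal/mol plus 13.2 kcal/mol makes 23.9 kcal/mol, against 23.6 kcal/mol computed: 0.3 kcal/mol apart, inside the margin.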